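`C=C[N:4]=[N+:8]=[N-:5].C1COC([C:6]#[CH:1])O1`

One group changes on the azide, and it sits on N4: a vinyl group in one member, a methylsulfonyl group in the other. The partner, an alkyne carrying a dioxolane ring, stays as it was. The vinyl member is drawn as `C=C[N:4]=[N+:8]=[N-:5].C1COC([C:6]#[CH:1])O1>>C=C[n:4]1[n:8][n:5][c:6](C2OCCO2)[cH:1]1`, and the methylsulfonyl member as `CS(=O)(=O)[N:4]=[N+:8]=[N-:5].C1COC([C:6]#[CH:1])O1>>CS(=O)(=O)[n:4]1[n:8][n:5][c:6](C2OCCO2)[cH:1]1`.

Read the drawings atom by atom. The azide has three nitrogens in a row: N4, N8 and N5. The alkyne has C1, which bears a hydrogen, and C6, which bears the dioxolane ring. Two bonds form, N4-C1 and N5-C6. Each drawn product has a ring of five atoms. In the vinyl member, a carbon of the double bond is bonded to N4. In the methylsulfonyl member, that place is taken by the sulfur, with two oxygens and a methyl group on it. The varied group therefore stands directly on an atom that gains a bond, and N5 sits at the other end of the azide, two bonds away from N4.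

That leaves three things open. How high is the barrier in each member? Does a swap on N4 touch N4-C1 alone, or N5-C6 as well? And where does each step end?

Start with the barrier. Unless something else is named, an energy here is an electronic energy at ωB97M-V/def2-TZVP on geometries from B3LYP-D3(BJ)/def2-SVP in the gas phase and a barrier is counted from the complex of the two partners. In the calculation, going from the methylsulfonyl member to the vinyl member lowers the barrier in electronic energy above the complex of the two partners at ωB97M-V/def2-TZVP//B3LYP-D3(BJ)/def2-SVP in the gas phase by 1.9 kcal/mol, from 26.1 kcal/mol to 24.2 kcal/mol.

Now to the transition state of each member. By bond order is meant the Wiberg bond order in the IAO basis, at B3LYP-D3(BJ)/def2-SVP. The group stands on N4, and the bond to ask about next is N4-C1, then N5-C6. Has the bond at N4 come as far as the bond at N5? N5-C6 and N4-C1 are about equally far along at the transition state of the vinyl member. At the transition state of the methylsulfonyl member, N5-C6 and N4-C1 are about equally far along.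

How far along the path does each saddle point sit? The calculation has it that the transition state is early in both members. Set the two structures side by side, and the two members are about the same in the mean share of their change in bond order that the two forming bonds have made, the share of its change in bond order that N4-C1 has made, the share of its change in bond order that N5-C6 has made and the synchronicity, all at the transition state.

Next, the far end of the path, where the ring has closed. There, the reaction energy in electronic energy between the minima at the two ends of the path at ωB97M-V/def2-TZVP//B3LYP-D3(BJ)/def2-SVP in the gas phase for the vinyl member, -69.8 kcal/mol, is lower than that for the methylsulfonyl member, -61.3 kcal/mol.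

The geometry calculation gives its own pair of barriers for the reader to compare. The vinyl member has a barrier for the vinyl member of 19.5 kcal/mol in electronic energy above the complex of the two partners at B3LYP-D3(BJ)/def2-SVP in the gas phase. The methylsulfonyl member has a barrier for the methylsulfonyl member of 24.8 kcal/mol in electronic energy above the complex of the two partners at B3LYP-D3(BJ)/def2-SVP in the gas phase.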